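`C#C[C:8](=C)[C:9](=[C:3]=C)[OH:1]`

C9 carries a hydroxyl group through O1 and has two carbon neighbours: C8, which bears a methylene end and an ethynyl group, and C3, the middle carbon of an allene that closes in a terminal methylene group. The reaction as drawn is `C#C[C:8](=C)[C:9](=[C:3]=C)[OH:1]>>[H]/[O+:1]=[C-:9]\[C:3](=C)[C:8](=C)C#C`. In this step, as in every member of its class, a carbon-carbon bond forms, a carbon-carbon bond breaks, a carbon-oxygen single bond becomes a double bond and a carbon-carbon double bond becomes a single bond; the members are steps that start from one molecule, all from a public data set and recomputed here. Of a structure only the changing bonds, and which of them have an atom in common, decide on membership; 10 non-hydrogen atoms is the largest member's size. The reactant is an open-chain allenol: C9, C3 and the terminal methylene carbon make up the allene, with C9 as the end that holds the hydroxyl group. C3 has just two neighbours in this molecule, and both are joined to it by double bonds. C8 links the enyne branch to the allene through the single bond C9-C8. In the step, C8 changes its partner between two neighbouring carbons: C9-C8 breaks and C8-C3 forms. At the saddle point C3, C8 and C9 form a three-membered ring, and O1 lies outside it. C9-C3 drops to a single bond, and C9-O1 rises to a double bond. What is new in the product is the bond C8-C3, which gives C3 three neighbours: C8, C9 and its methylene carbon. C9 now bears O1 and C3 alone and is drawn with a negative charge, and O1, still holding its hydrogen, is drawn with a positive charge. B3LYP-D3(BJ)/def2-SVP for energies, geometries and harmonic frequencies alike, an ideal gas at 298.15 K and 1 atm; in this class one molecule passes through the saddle point, and barriers count from the minimum at the reactant end of the path. To the electronic barrier are added the changes in zero-point energy and thermal enthalpy and the entropy term, which is minus the temperature times the change in entropy. This step has an electronic barrier of 64.4 kcal/mol; in free energy it stands at 63.1 kcal/mol: a correction of -1.3 kcal/mol. Counted over 65 of the class's steps, the correction has a median of -1.3 kcal/mol; the middle four fifths reach from -2.2 kcal/mol to -0.6 kcal/mol; the step told here lies inside that range. With only the electronic barrier of a further step in hand: take off 1.3 kcal/mol, keep 0.9 kcal/mol as margin; at least four of five counted steps lay inside. On this step the rule predicts 63.1 kcal/mol, the calculation finds 63.1 kcal/mol, 0.0 kcal/mol away, inside the margin.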